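What could the forecaster see, and what not? It saw two drawn molecules, the product and the bonds that change; it saw no energy, no length and no bond order. Partner A is `C=[CH:9][NH2:6]`, which bears N6 and C9, and partner B is `[CH2:7]=[C:5](N)N`, which bears C5 and C7. The whole step is `N[C:5](N)=[CH2:7].C=[CH:9][NH2:6]>>C=[CH:9][CH2:7][C:5](N)(N)[NH2:6]`. As drawn, C7-C9 forms, C5-N6 forms and N6-C9 breaks, so the amino group around N6 moves from one carbon to another while the two carbon skeletons are joined. The four reacting atoms close a ring of four at the transition state.

From that ring the forecaster reasoned that an exchange among four centres across a double bond should be disfavoured by orbital symmetry. It expected the substituents to give no help. The forecaster thought that both molecules are rich in electrons, and it reasoned that an attack of C7 on C9 would pair like with like. The amino group was thought to be a poor leaving group from an alkenyl carbon. The forecaster argued that C5 would give up the conjugation with its two amino groups on becoming tetrahedral. A barrier above those of usual pericyclic steps was what it expected. On geometry, the forecaster reasoned that the breaking bond to nitrogen starts out short and should need only some stretch before rupture, so that the new bond between the carbons would be the longer of the two at the saddle point. The forecaster pictured one bond partly stretched and one partly formed, and it concluded that the transition state would be central.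

What has to be known first is where the atoms stand. For the new bond between the carbons, the optimised saddle point has a C7-C9 distance of 1.56 Å at the transition state, set against a C7-C9 distance of 1.50 Å at the product end of the path. On this length, the blind forecast of 2.15 Å for C7-C9 at the transition state was 0.59 Å too long. How far has the amino group left its old carbon? The path starts from an N6-C9 distance of 1.39 Å at the reactant end of the path and reaches an N6-C9 distance of 1.68 Å at the transition state. The forecast of 1.95 Å for N6-C9 was 0.27 Å too long. And its new anchor? C5-N6 at the transition state, 2.19 Å, is longer than N6-C9, 1.68 Å.

Distances alone do not say how much bonding there is. A convention is needed: the bond orders are of Wiberg's kind, in the IAO basis and the charges are IAO charges, at B3LYP-D3(BJ)/def2-SVP. By that count, C7-C9 has made 90% of its change in bond order at the transition state, and C5-N6 has made 28% of its change in bond order. For the breaking bond, N6-C9 has made 41% of its change in bond order. Which motion then carries the system over the top? The saddle point has a single imaginary frequency of 475i cm-1; in it N6-C9 makes up 52% of the stretching of the three forming and breaking bonds in the imaginary mode, and C7-C9 makes up 3% of the stretching of the three forming and breaking bonds in the imaginary mode. Where does that leave the transition state along the path? In the calculation the three forming and breaking bonds have made 53% of their change in bond order on average at the transition state. As to its position, the blind forecast that the transition state would be central holds: the transition state is central.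

What does it cost to bring each molecule into shape? Here energies begin: unless something else is named, an energy here is an electronic energy at ωB97M-V/def2-TZVP on geometries from B3LYP-D3(BJ)/def2-SVP in the gas phase, and a barrier is counted from the separated molecules. The electronic distortion energy of partner B at B3LYP-D3(BJ)/def2-SVP in the gas phase, 26.9 kcal/mol, is smaller than that of partner A, 78.0 kcal/mol. Against this stands an electronic interaction energy of -50.3 kcal/mol between the two distorted partners at the transition state at B3LYP-D3(BJ)/def2-SVP in the gas phase.

How high is the barrier, and how much depends on the functional? Another functional on the same geometry yields a barrier of 59.7 kcal/mol in electronic energy above the separated molecules at M06-2X/def2-TZVP//B3LYP-D3(BJ)/def2-SVP in the gas phase. The reference value is a barrier of 57.2 kcal/mol in electronic energy above the separated molecules at ωB97M-V/def2-TZVP//B3LYP-D3(BJ)/def2-SVP in the gas phase. Here the blind forecast of 52.0 kcal/mol for the barrier in electronic energy above the separated molecules at ωB97M-V/def2-TZVP//B3LYP-D3(BJ)/def2-SVP in the gas phase was 5.2 kcal/mol too low.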